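Two bonds have to change in `c1cncc(-c2cccc[c:9]2[N+:8]#[C-:4])c1>>c1cncc(-c2cccc[c:9]2[C:4]#[N:8])c1`: C9-C4 forms and C9-N8 breaks. I read the left-hand structure the way I read any starting material, atom by atom. It has two six-membered rings, a benzene ring and a pyridine ring, joined by one single bond. The pyridine ring is attached through the carbon next but one to its nitrogen. On the benzene ring, the carbon beside that link is C9, and C9 bears the isocyano group. That group is attached through its nitrogen, N8, and its terminal carbon is C4. As drawn, N8 has a formal plus charge and C4 a formal minus charge, with a triple bond between them.

Now the right-hand structure. C9 is bonded to C4, N8 is the terminal atom, and the group on the ring is a cyano group with no formal charges. The triple bond between the two atoms is drawn on both sides. The two-atom group stays on the same ring carbon and is attached by its other end. Both structures contain the same atoms, so this is an isomerisation of one molecule, with no reagent and no by-product drawn. The pyridine ring and the link between the rings are drawn the same on both sides, and so are the remaining bonds of the benzene ring. For a synthetic chemist the job comes down to one ring carbon trading its bond to nitrogen for a bond to carbon. The question for this step is how high the barrier stands for that trade.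

Energies are electronic, at B3LYP-D3(BJ)/def2-SVP; the barrier is counted from the minimum at the reactant end of the path; each number in a solvent rests on single points at the gas-phase geometries and is set against the gas phase; 0.5 kcal/mol or less counts as about the same. For this trade of bonds the calculation gives a barrier of 42.1 kcal/mol in the gas phase. With the conductor-like model, acetonitrile raises the barrier by 0.6 kcal/mol; toluene raises it by 0.3 kcal/mol: the second counts as about the same as in the gas phase. With SMD, acetonitrile leaves the barrier unchanged to the tenth of a kcal/mol; toluene lowers it by 0.1 kcal/mol: both count as about the same as in the gas phase. Between the conductor-like model and SMD the barrier differs most for acetonitrile: by 0.6 kcal/mol, SMD's being the lower. Charges are IAO charges. The labelled atoms are C9, the benzene ring carbon that bears the isocyano group, and N8 and C4, the nitrogen and the terminal carbon of that group; C9-C4 forms and C9-N8 breaks. At the transition state the labelled atoms bear about as much charge, signs aside, as at the reactant end of the path. Take 100 steps computed alike whose labelled atoms bear about as much charge, signs aside, at the transition state: acetonitrile in the conductor-like model lowers the barrier in 54 of them, leaves it about the same in 33 and raises it in 13; this step is among the 13 with the higher barrier; in SMD acetonitrile leaves this step's barrier about the same.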